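The reactant side shows a hydrazine whose two nitrogen atoms each bear a methyl group; one nitrogen keeps a hydrogen, the other carries a methoxymethyl group: `C[O:4][CH2:1][N:8](C)[NH:2]C>>C[O:4][N:8](C)[CH2:1][NH:2]C`. On the product side the methylene carbon lies between the two nitrogen atoms and the methoxy oxygen is bonded to nitrogen. C1-N2 and N8-O4 form; C1-O4 and N8-N2 break. The four reacting atoms make a ring of four at the transition state.

Reactant end of the path, transition state, product end: in that order, the Wiberg orders (IAO basis, at B3LYP-D3(BJ)/def2-SVP) of the bonds that change: C1-N2 0.02, 0.74, 1.03; N8-O4 0.03, 0.18, 0.96; C1-O4 0.97, 0.17, 0.02; N8-N2 1.01, 0.65, 0.04. C1-O4 is the link between the methylene carbon and the methoxy oxygen, and N8-O4 joins that oxygen to the fully substituted nitrogen; at the transition state C1-O4, which breaks, has gone through 84% of its change in bond order, the most among the bonds that form or break, and N8-O4, which forms, through 17%, the least. The synchronicity at the transition state is 0.67: it is counted over the bonds that form or break (C1-N2, N8-O4, C1-O4 and N8-N2), and 1 would mean that all of them have gone through the same share of their change in bond order.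

Atom by atom, the IAO charge, at B3LYP-D3(BJ)/def2-SVP, in e at the reactant end of the path, the transition state, the product end: C1 0.08, 0.04, -0.03; O4 -0.38, -0.68, -0.31; N8 -0.15, -0.10, -0.08; N2 -0.31, -0.21, -0.39. O4 is the oxygen of the methoxy group, held between its methyl carbon and the methylene carbon in the reactant as drawn, and among the labelled atoms O4 has become more negative by 0.30 e on the way to the transition state, more than any other. Summed without regard to sign, the charge on the labelled atoms is larger at the transition state than at either end of the path. The Wiberg orders of an atom's own changing bonds, summed at the reactant end of the path, then at the transition state, then at the product end: O4 (N8-O4 and C1-O4): 1.00, 0.35, 0.98, with its lowest value at the transition state. For this exchange of places between the methylamino group and the methoxy group around the C1-N8 bond, the calculation gives an 87.5 kcal/mol barrier in electronic energy above the minimum at the reactant end of the path at ωB97M-V/def2-TZVP//B3LYP-D3(BJ)/def2-SVP in the gas phase.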